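Let us start with what is on the board. The diene is `C=CC(=C)C`, and it meets one of two aldehydes: `O=CCc1c(F)c(F)c(F)c(F)c1F`, the pentafluorophenyl member, or `CN(C)C(=O)CC=O`, the dimethylcarbamoyl member. Each aldehyde has a methylene carbon on its carbonyl carbon, and the varied group sits on that methylene.

We write the first reaction out with its labels: `C[C:2]([CH:4]=[CH2:1])=[CH2:6].Fc1c(F)c(F)c(C[CH:9]=[O:3])c(F)c1F>>C[C:2]1=[CH:4][CH2:1][C@H:9](Cc2c(F)c(F)c(F)c(F)c2F)[O:3][CH2:6]1`. C1 and C6 are the two ends of the diene, and C9 and O3 are the aldehyde carbon and oxygen. C1-C9 forms and C6-O3 forms, so a six-membered ring closes with one oxygen in it. In the same drawing C9-O3 drops to a single bond, C1-C4 and C2-C6 drop to single bonds, and C4-C2 rises to a double bond. The group we changed stands on no atom that gains or loses a bond. It stands one carbon away from C9, with the methylene between them, and both members carry the same labels on the reacting atoms.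

What should such a group do? The forecaster reasoned that the two members should differ mainly in how strongly each group drains electron density from the aldehyde through the methylene. It argued that a stronger drain would make C9 more electrophilic and speed the reaction. The forecaster judged the pentafluorophenyl group to be a very strong inductive sink, with five fluorines pulling through the framework. It expected a milder pull from the dimethylcarbamoyl group, since the nitrogen lone pair should satisfy much of the demand of that amide carbonyl. The forecaster concluded that the pentafluorophenyl member would have the lower barrier, and it put a figure on the gap.

The setting, unless another is named: electronic energy, ωB97M-V/def2-TZVP//B3LYP-D3(BJ)/def2-SVP, the gas phase, with a barrier measured from the separated molecules. The blind forecast that the pentafluorophenyl member would have the lower barrier does not hold: the barrier in electronic energy above the separated molecules at ωB97M-V/def2-TZVP//B3LYP-D3(BJ)/def2-SVP in the gas phase for the dimethylcarbamoyl member, 25.1 kcal/mol, is lower than that for the pentafluorophenyl member, 27.8 kcal/mol. On the size of the gap, the blind forecast of 1.5 kcal/mol for the gap by which the pentafluorophenyl member would lie below the other, both barriers taken in electronic energy above the separated molecules at ωB97M-V/def2-TZVP//B3LYP-D3(BJ)/def2-SVP in the gas phase, came out 4.2 kcal/mol too large. Taken from one member to the other in the calculation, the barrier in electronic energy above the separated molecules at ωB97M-V/def2-TZVP//B3LYP-D3(BJ)/def2-SVP in the gas phase of the pentafluorophenyl member lies 2.7 kcal/mol above that of the dimethylcarbamoyl member.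

Now we turn to the two saddle points, both exo, with the reacting atoms in a ring of six atoms. The varied group stands nearest C9. The bond to ask about is C1-C9, and then C6-O3 at the oxygen. Bond orders are Wiberg bond orders in the IAO basis and charges are IAO charges, at B3LYP-D3(BJ)/def2-SVP. The two members are about the same in the share of its change in bond order that C1-C9 has made, the share of its change in bond order that C6-O3 has made, the charge on C1, the charge on C6 and the charge on C9, all at the transition state. What remains is O3, the atom that takes the new bond from C6. At O3, the charge on O3 at the transition state of the pentafluorophenyl member, -0.44 e, is more positive than that at the transition state of the dimethylcarbamoyl member, -0.47 e.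

Where does the step end? Each product is a ring with one oxygen and one carbon-carbon double bond, between C2 and C4. For the two ends of the path, the reaction energy in electronic energy between the separate, relaxed molecules of the two sides at ωB97M-V/def2-TZVP//B3LYP-D3(BJ)/def2-SVP in the gas phase for the dimethylcarbamoyl member, -28.7 kcal/mol, is higher than that for the pentafluorophenyl member, -29.8 kcal/mol. Finally, from the optimisation itself, the barrier in electronic energy above the separated molecules at B3LYP-D3(BJ)/def2-SVP in the gas phase for the dimethylcarbamoyl member, 18.1 kcal/mol, is lower than that for the pentafluorophenyl member, 21.9 kcal/mol.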